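`C[SiH:1](C)[CH2:5][C:4](C=O)=[O:3]`

You have two bonds to deal with here, Si1-O3 to make and Si1-C5 to break: `C[SiH:1](C)[CH2:5][C:4](C=O)=[O:3]>>C[SiH:1](C)[O:3][C:4](C=O)=[CH2:5]`. The step drawn here, read from left to right, is a 1,3-shift of a silyl group from carbon to oxygen. What is the molecule on the left? It is a ketone with C4 as its carbonyl carbon, double-bonded to O3, and C4 also carries a formyl group, so a ketone and an aldehyde stand side by side. Next to C4 you find the methylene carbon C5, and C5 holds Si1. What else is on Si1? Two methyl groups and one hydrogen. And the molecule on the right? It is a silyl enol ether, with Si1 on O3 and the formyl group on C4. C4-O3 drops to a single bond. C5-C4 rises to a double bond, and C5 becomes a methylene end.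

The energies are electronic, in the gas phase; reaction energies are differences between the reactant and the product, each at its lowest located minimum; only the level of the energy changes: the geometries are those of B3LYP-D3(BJ)/def2-SVP. For this step the calculation gives a reaction energy of -14.5 kcal/mol at B3LYP-D3(BJ)/def2-SVP and of -14.6 kcal/mol at ωB97M-V/def2-TZVP; the shift is -0.1 kcal/mol. In this class, with 203 steps counted, the median shift is -1.8 kcal/mol and eight of ten fall between -2.6 kcal/mol and -0.4 kcal/mol; this step is among those counted and lies over that span. With a further step of this class in hand, the estimate of the reaction energy at ωB97M-V/def2-TZVP is the value at B3LYP-D3(BJ)/def2-SVP less 1.8 kcal/mol; the margin is 1.4 kcal/mol, as far as that span reaches from the median; that margin is on the change of level alone. On this step: -14.5 kcal/mol less 1.8 kcal/mol gives -16.3 kcal/mol; the calculation at ωB97M-V/def2-TZVP has -14.6 kcal/mol; the difference, 1.7 kcal/mol, is outside the margin.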